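`CC[O-:8].CC(C)(C)[CH2:1][Br:5]`

Two bonds carry this reaction: O8-C1 forms and C1-Br5 breaks. The oxygen O8 belongs to the anion `CC[O-:8]`, where it bears the formal negative charge and is bonded to an ethyl group. The carbon C1 is the methylene carbon of `CC(C)(C)[CH2:1][Br:5]`; it holds two hydrogen atoms, the bromine Br5 and a quaternary carbon with three methyl groups. The products are the ether `CC[O:8][CH2:1]C(C)(C)C` and the free anion `[Br-:5]`, so the formal negative charge passes from O8 to Br5 while C1 exchanges one partner for the other. The whole change reads `CC[O-:8].CC(C)(C)[CH2:1][Br:5]>>CC[O:8][CH2:1]C(C)(C)C.[Br-:5]`.

The drawn structures leave several things open. Does an intermediate lie between the two ends of the path? Where along the bond changes does the energy reach its top, and how high is that top? How long are the two changing bonds at that place, and what bond orders do they have there?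

On the shape of the profile the calculation is clear: the path has a single stage. Two conventions are needed to follow that path. On the bonding side, by bond order is meant the Wiberg bond order in the IAO basis, by charge the IAO charge. On the energy side, what follows is electronic energy at B3LYP-D3(BJ)/ma-def2-SVP (with p functions on hydrogen) in a conductor-like polarizable continuum model of acetonitrile wherever nothing else is named, with each barrier counted from the complex of the two partners; the geometries were optimised in that medium too.

The walk starts at the reactant end of the stretch, and the things to look at there are the distance from O8 to C1 and the state of the bond from C1 to the bromine. In the computed path, 4% into the stretch of the path in which the bonds change, the electronic energy at B3LYP-D3(BJ)/ma-def2-SVP (with p functions on hydrogen) in a conductor-like polarizable continuum model of acetonitrile stands at 6.5 kcal/mol above the complex of the two partners; O8-C1 is 2.81 Å long (bond order 0.04), C1-Br5 is 2.10 Å long (0.87).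

The next thing to look for is the top of the profile. What matters there is the same pair of distances on either side of C1, each with its bond order, and the energy that goes with them. As for the location, the transition state comes at 41% of the stretch of the path in which the bonds change. At this place the carbon C1 stands between its two partners: 41% into the stretch of the path in which the bonds change, the electronic energy at B3LYP-D3(BJ)/ma-def2-SVP (with p functions on hydrogen) in a conductor-like polarizable continuum model of acetonitrile stands at 12.1 kcal/mol above the complex of the two partners; O8-C1 is 2.39 Å long (bond order 0.26), C1-Br5 is 2.44 Å long (0.52). How does this position rank on the scale of the bond changes? According to the calculation, judged by how far the bond changes have come, the transition state is early.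

How does each bond progress on its own scale? For the bond to oxygen, O8-C1 reaches half of its change at 58% of the stretch of the path in which the bonds change. For the bond to bromine, C1-Br5 reaches half of its change at 44% of that stretch.

What remains is the height of the climb, given at two levels of theory on the same geometries. The path's own top corresponds to a barrier of 12.1 kcal/mol in electronic energy above the complex of the two partners at B3LYP-D3(BJ)/ma-def2-SVP (with p functions on hydrogen) in a conductor-like polarizable continuum model of acetonitrile. A single-point treatment of these structures yields a barrier of 13.6 kcal/mol in electronic energy above the complex of the two partners at ωB97M-V/def2-TZVP//B3LYP-D3(BJ)/ma-def2-SVP (with p functions on hydrogen) in a conductor-like polarizable continuum model of acetonitrile.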